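`O=c1o[cH:4][cH:2][c:3](C(F)(F)F)[cH:1]1.CS[C:6]#[CH:8]>>CS[C:6]1=[CH:8][C@H:1]2C(=O)O[C@@H:4]1[CH:2]=[C:3]2C(F)(F)F`

`O=c1o[cH:4][cH:2][c:3](C(F)(F)F)[cH:1]1.[CH:8]#[CH:6]>>O=C1O[C@@H:4]2[CH:2]=[C:3](C(F)(F)F)[C@H:1]1[CH:8]=[CH:6]2`

Read from left to right, both reactions drawn here are of one class: each is a Diels-Alder reaction of a 2-pyrone with an alkyne.

Same in both: the pyrone. It is a six-membered ring with one ring oxygen, a carbonyl carbon bonded to that oxygen, and a trifluoromethyl group on one ring carbon. Labels, for later me: going round from the carbonyl carbon, the ring runs C1, C3, C2, C4, then the ring oxygen. The diene ends are C1, bonded to the carbonyl carbon, and C4, bonded to the ring oxygen. The trifluoromethyl group stands on C3, next to the reacting atom C1. The partner is a terminal alkyne, C6 and C8, with a hydrogen on C8.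

Bonds, the same for the methylthio member and the hydrogen member: two bonds form, C1-C8 and C4-C6, and none breaks as drawn. Inside the pyrone, C1-C3 and C2-C4 drop to single bonds and C3-C2 rises to a double bond. C8-C6 goes from triple to double.

The one change is the group on C6, an atom that gains a bond. In the methylthio member, the sulfur of the methylthio group is bonded directly to C6; in the hydrogen member, a hydrogen stands there.

Each product is a bridged bicyclic lactone with C1 and C4 as bridgeheads. Three bridges link them: C3-C2, C8-C6, and the carbonyl carbon with the ring oxygen.

The numbers compared are electronic energies at B3LYP-D3(BJ)/def2-SVP; the energies in both media rest on the geometries optimised in the gas phase; no lower barrier is named where the two lie within 1.0 kcal/mol; both members' barriers are counted from the separated molecules.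

In the gas phase one finds a barrier of 14.9 kcal/mol for the methylthio member and of 17.7 kcal/mol for the hydrogen member: the two lie 2.8 kcal/mol apart, and the methylthio member has the lower barrier.

The methylthio member's barrier stands at 16.0 kcal/mol and the hydrogen member's at 18.2 kcal/mol in a conductor-like polarizable continuum model of acetonitrile; between the two lies a gap of 2.2 kcal/mol, the methylthio member being the lower.

Between the gas phase and the conductor-like model of acetonitrile the two barriers move by +1.1 kcal/mol (the methylthio member) and +0.5 kcal/mol (the hydrogen member); the gap between the two, counted as the hydrogen member's barrier less the methylthio member's, changes from +2.8 kcal/mol to +2.2 kcal/mol, by 0.6 kcal/mol.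

For the 533 pairs counted in this class, which 315 reactions make up, the same change of medium moves a barrier by 1.2 kcal/mol in the median and a pair's gap by 0.5 kcal/mol, sizes without sign; eight of ten gaps move by 0.9 kcal/mol or less; 344 of the pairs have a gap that is called in the gas phase: in the conductor-like model of acetonitrile the order is kept in 308 of these, turned round in none and too close to call in 36; this pair is one of those counted.

When a further pair of the class is taken up, the gap in the gas phase stands for the gap in the conductor-like model of acetonitrile, give or take 0.9 kcal/mol in eight cases of ten; the barriers themselves move at least twice as far: 1.2 kcal/mol in the median against 0.5 kcal/mol; how true the continuum model is lies outside these numbers.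

This pair's own move of the gap, 0.6 kcal/mol, lies within the 0.9 kcal/mol that covers eight cases of ten; the pair's order holds: the methylthio member has the lower barrier in the gas phase and in the conductor-like model of acetonitrile.

How often such an estimate holds was counted on some computed cases of the class; for further cases it may hold less often.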